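Which bonds have to be made and broken in `OC/[CH:2]=[CH:1]/COC/[CH:8]=[CH:9]/[CH:5]=[CH2:4]>>OC[C@@H:2]1[CH2:4][CH:5]=[CH:9][C@@H:8]2COC[C@H:1]21`? The step drawn here, read from left to right, is an intramolecular Diels-Alder reaction. Two bonds form, C4-C2 and C8-C1. Within the diene, C5-C9 rises to a double bond, C4-C5 drops to a single bond and C9-C8 drops to a single bond. In the alkene, C2-C1 drops to a single bond. Nothing in the chain breaks outright.

What is the molecule that does all this? You have one reactant, an open chain, and it carries both reacting parts. At one end stands the diene, four carbons in a row: C4 is a terminal methylene, and C5, C9 and C8 each carry one hydrogen. Towards the other end stands the alkene, C2 and C1, each with one hydrogen.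

What else sits at the reacting atoms? C2 bears a hydroxymethyl group, which ends the chain with its free hydroxyl. C1 and C8 each bear a methylene group, and these two methylene groups are joined through one ether oxygen, so C1 and C8 are linked by a tether of three atoms. C4, C5 and C9 bear hydrogen alone beyond the carbons of the diene.

And what is new in the product? It has two new rings, a six-membered carbon ring and a five-membered ring holding the ether oxygen, and they share C8-C1. C2, C1 and C8 are new stereocentres, each with one hydrogen.

Electronic energies in the gas phase, barriers from the reactant at its lowest located minimum; both levels on geometries from B3LYP-D3(BJ)/def2-SVP. At B3LYP-D3(BJ)/def2-SVP this step's barrier is 22.9 kcal/mol, at B3LYP-D3(BJ)/def2-TZVP 25.1 kcal/mol: a move by +2.2 kcal/mol. Among the 329 steps of its class computed alike the median move is +2.9 kcal/mol; between +1.6 kcal/mol and +4.2 kcal/mol lie eight of ten: this step lies inside that span. For a next step of this class computed alike: add the class's median to the barrier at B3LYP-D3(BJ)/def2-SVP and allow for 1.3 kcal/mol: so near the sum came to the barrier at B3LYP-D3(BJ)/def2-TZVP in eight of ten or more of these steps. Tried on this step: 25.8 kcal/mol expected, 25.1 kcal/mol found at B3LYP-D3(BJ)/def2-TZVP: off by 0.7 kcal/mol, inside the allowance.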